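`[CH:8]#[N+:2][CH2-:7].N#CC[N:4]=[CH2:3]>>N#CC[N:4]1[CH2:7][N:2]=[CH:8][CH2:3]1`

`Fc1ccc([C:8]#[N+:2][CH2-:7])cc1.N#CC[N:4]=[CH2:3]>>N#CC[N:4]1[CH2:7][N:2]=[C:8](c2ccc(F)cc2)[CH2:3]1`

The two reactions shown share their class: either one, taken from left to right as drawn, is a 1,3-dipolar cycloaddition of a nitrile ylide to an imine.

The hydrogen member and the 4-fluorophenyl member have the same imine on the left-hand side: the methylene carbon C3 is doubly bonded to N4, and N4 bears a cyanomethyl group. Beside the imine stands, in each member, a nitrile ylide whose chain runs from C8 through N2 to the methylene carbon C7. C8 is triply bonded to N2, N2 carries a formal positive charge and C7 a formal negative charge. The right-hand side of each member is a single molecule, with a five-membered ring of N4, C7, N2, C8 and C3. This ring has two bonds that the left-hand side lacks: C8-C3 is a new bond, and C7-N4 is a new bond. C3-N4 drops to a single bond. The triple bond of the ylide appears in the ring as a double bond, and both formal charges are gone. The one group that is changed is the group on C8: a hydrogen atom in the hydrogen member, and a 4-fluorophenyl group in the 4-fluorophenyl member, with the fluorine on the ring carbon para to C8. On both sides of each member this group sits on C8, an atom whose bonds change. The fluorine lies further off.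

Structures are not part of the comparison: reactants and products are those optimised at B3LYP-D3(BJ)/def2-SVP for both levels; either member's reaction energy is a difference between the separate, relaxed molecules of the two sides: right-hand side less left-hand side; what is compared throughout is the electronic reaction energy in the gas phase; reaction energies are ranked with their signs, the more negative being the lower, and not ranked at 1.0 kcal/mol or less apart.

The reaction energies at B3LYP/def2-SVP are -58.9 kcal/mol (the hydrogen member) and -59.4 kcal/mol (the 4-fluorophenyl member); with a difference of 0.5 kcal/mol no lower member is named.

At B3LYP-D3(BJ)/def2-SVP the hydrogen member shows a reaction energy of -64.2 kcal/mol, the 4-fluorophenyl member one of -66.2 kcal/mol; the difference comes to 2.0 kcal/mol, and the lower value belongs to the 4-fluorophenyl member.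

The 4-fluorophenyl member's reaction energy less the hydrogen member's equals the energy of an exchange on paper, in which the 4-fluorophenyl member's reaction runs forwards and the hydrogen member's backwards.

From B3LYP/def2-SVP to B3LYP-D3(BJ)/def2-SVP, -5.3 kcal/mol is the shift of the hydrogen member's reaction energy and -6.8 kcal/mol that of the 4-fluorophenyl member's; the difference was -0.5 kcal/mol and becomes -2.0 kcal/mol: a change of 1.5 kcal/mol.

Within the class (41 counted pairs from 41 reactions), a pair's difference changes by a median of 0.8 kcal/mol, against 6.7 kcal/mol for a reaction energy alone, both as sizes; in eight pairs out of ten the change is 1.5 kcal/mol or less; 20 pairs can be ranked at B3LYP/def2-SVP, and at B3LYP-D3(BJ)/def2-SVP the ranking is unchanged in 20, reversed in none and lost, as too close, in none; this pair was itself counted for the class.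

In the case of one more pair from this class, the difference at B3LYP/def2-SVP is kept as the estimate at B3LYP-D3(BJ)/def2-SVP, with 1.5 kcal/mol either way covering eight cases out of ten; the lower member stays the lower in 20 of 20 pairs that can be ranked; one reaction energy alone shifts by 6.7 kcal/mol in the median, at least double the 0.8 kcal/mol of a difference; the 1.5 kcal/mol reflects how the differences scatter, not how accurate either level is.

Held against that rule, this pair's difference changes by 1.5 kcal/mol, within the rule's 1.5 kcal/mol; and a ranking is possible at B3LYP-D3(BJ)/def2-SVP (the 4-fluorophenyl member lower) but not at B3LYP/def2-SVP.

How often such an estimate holds was counted on some computed cases of the class; for further cases it may hold less often.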